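`CC(C)(OC(F)(F)F)[C:3]#[CH:8].C1CO[BH:9]O1>>CC(C)(OC(F)(F)F)/[CH:3]=[CH:8]/[B:9]1OCCO1`

`CC(C)(C(F)(F)F)[C:3]#[CH:8].C1CO[BH:9]O1>>CC(C)(C(F)(F)F)/[CH:3]=[CH:8]/[B:9]1OCCO1`

Taken from left to right as drawn, each of the two reactions is a hydroboration of an alkyne by a free monomeric borane, boron and hydrogen adding to one side over four centres.

The trifluoromethoxy member and the trifluoromethyl member share one borane on the left-hand side: a five-membered ring of boron B9, two oxygen atoms and two carbon atoms, with hydrogen H9 on B9. Beside it stands an alkyne in each member, with a triple bond C8-C3. C8 carries a hydrogen atom, and C3 is bonded to a saturated carbon with two methyl groups. Each right-hand side holds one molecule, an alkene, in which C8 bears the boron ring through B9 and C3 bears the former H9. The ring and the saturated carbon stand trans across the double bond. The right-hand side has two bonds that the left-hand side lacks, C8-B9 and C3-H9, and B9-H9 is gone. C8-C3 is a triple bond on the left-hand side and a double bond on the right-hand side.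

The one group that differs sits on the saturated carbon. In the trifluoromethoxy member, an oxygen atom joins that carbon to a carbon with three fluorine atoms. In the trifluoromethyl member, the carbon with three fluorine atoms is bonded to the saturated carbon directly. On each side of both reactions, the group stands next to C3 and on no atom whose bonds change: its attached atom lies two bonds from C3 and three from C8.

Lower means further towards the negative; at 1.0 kcal/mol or less apart, two reaction energies are too close to call; only the level changes; the reaction energies stay electronic and in the gas phase; structures are not part of the comparison: reactants and products are those optimised at B3LYP-D3(BJ)/def2-SVP for both levels; both reaction energies are defined alike: the difference between the separate, relaxed molecules of the two sides, with the left-hand side subtracted.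

At B3LYP-D3(BJ)/def2-SVP the trifluoromethoxy member shows a reaction energy of -55.9 kcal/mol, the trifluoromethyl member one of -54.5 kcal/mol; the two differ by 1.4 kcal/mol, with the trifluoromethoxy member the lower.

At B3LYP-D3(BJ)/def2-TZVP the reaction energy of the trifluoromethoxy member is -51.1 kcal/mol and that of the trifluoromethyl member -49.6 kcal/mol: a difference of 1.5 kcal/mol, and the trifluoromethoxy member lies lower.

Run the trifluoromethyl member's reaction forwards and the trifluoromethoxy member's backwards, on paper: the energy of that exchange is the trifluoromethyl member's reaction energy less the trifluoromethoxy member's.

On going from B3LYP-D3(BJ)/def2-SVP to B3LYP-D3(BJ)/def2-TZVP the reaction energy of the trifluoromethoxy member shifts by +4.8 kcal/mol, the one of the trifluoromethyl member by +4.9 kcal/mol; with its sign, the difference is +1.4 kcal/mol before and +1.5 kcal/mol after the change, 0.1 kcal/mol apart.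

Within the class (90 counted pairs from 68 reactions), 0.3 kcal/mol is the median size of a difference's change, 4.6 kcal/mol that of a reaction energy's shift; in eight pairs out of ten the change is 0.5 kcal/mol or less; for the 57 pairs that can be ranked at B3LYP-D3(BJ)/def2-SVP, the ranking at B3LYP-D3(BJ)/def2-TZVP is the same in 56, reversed in none and too close to call in 1; the pairs counted for the class include this pair.

Given a further pair from this class, estimate the difference at B3LYP-D3(BJ)/def2-TZVP by the one at B3LYP-D3(BJ)/def2-SVP; eight times out of ten the two lie within 0.5 kcal/mol; of the 57 ranked pairs the ranking survives in 56; single reaction energies are shifted at least twice as much, 4.6 kcal/mol against 0.3 kcal/mol in the median; agreement between the two settings is counted; the accuracy of either level is a separate matter.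

For this pair the rule is off by 0.1 kcal/mol, a miss within the 0.5 kcal/mol that covers eight pairs in ten; at B3LYP-D3(BJ)/def2-SVP as at B3LYP-D3(BJ)/def2-TZVP, the lower reaction energy belongs to the trifluoromethoxy member.

How often such an estimate holds was counted on some computed cases of the class; for further cases it may hold less often.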